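The question is how high the barrier of the step `CC[C@@H:1](C)[c:9]1[n:6][o:3][c:8](=O)[o:2]1>>CC[C@@H:1](C)[N:6]=[C:9]=[O:2].O=[C:8]=[O:3]` is, and what the word barrier means for it. C9 carries the alkyl carbon C1, which holds a methyl group, an ethyl group and a hydrogen. C9 sits in a five-membered ring between N6 and O2. N6 is joined to O3, and O3 and O2 both sit on the carbonyl carbon C8. As drawn, C1-N6 forms, and C1-C9, N6-O3 and C8-O2 break. The products are `CC[C@@H](C)N=C=O` and `O=C=O`. The step drawn here, read from left to right, is a loss of carbon dioxide from a dioxazolone to an isocyanate (the Lossen type).

From these structures one would expect the nitrogen-oxygen bond to be the weak point of the ring. The forecaster pictured the shift of the alkyl carbon to nitrogen in the same step as the cleavage of that bond. It reasoned that a secondary alkyl carbon would migrate readily. The forecaster judged the carbon dioxide unit to be well prepared as a leaving group. It reasoned that breaking ring bonds while shifting an alkyl group would still take a good deal of reorganization. The forecaster expected a strongly downhill step because two very stable cumulated products would replace a ring with a weak nitrogen-oxygen bond.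

For what follows, the level is ωB97M-V/def2-TZVP//B3LYP-D3(BJ)/def2-SVP in the gas phase and the energies are given in electronic energy, unless something else is named; a barrier is counted from the reactant at its lowest located minimum. The calculation finds a barrier in electronic energy above the reactant at its lowest located minimum at ωB97M-V/def2-TZVP//B3LYP-D3(BJ)/def2-SVP in the gas phase that comes to 40.9 kcal/mol. The blind forecast of 32.0 kcal/mol for the barrier in electronic energy above the reactant at its lowest located minimum at ωB97M-V/def2-TZVP//B3LYP-D3(BJ)/def2-SVP in the gas phase lies 8.9 kcal/mol under the calculated value.

Zero-point energy is the next term to add, and with it comes a barrier in electronic energy with zero-point energy above the reactant at its lowest located minimum at ωB97M-V/def2-TZVP//B3LYP-D3(BJ)/def2-SVP in the gas phase that comes to 37.8 kcal/mol. Thermal terms then give a barrier in enthalpy above the reactant at its lowest located minimum at ωB97M-V/def2-TZVP//B3LYP-D3(BJ)/def2-SVP in the gas phase that comes to 38.4 kcal/mol. Entropy enters with a barrier in free energy (harmonic, 1 atm) above the reactant at its lowest located minimum at ωB97M-V/def2-TZVP//B3LYP-D3(BJ)/def2-SVP in the gas phase that comes to 37.1 kcal/mol.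

In the treatment of low modes after Grimme, each vibration's entropy lies between that of a harmonic oscillator and that of a free rotor, closer to the rotor the softer the vibration, while zero-point energy and enthalpy stay harmonic. This treatment gives a barrier in free energy (low modes after Grimme, 1 atm) above the reactant at its lowest located minimum at ωB97M-V/def2-TZVP//B3LYP-D3(BJ)/def2-SVP in the gas phase that comes to 37.1 kcal/mol. Changing the standard state gives a barrier in free energy (harmonic, 1 M) above the reactant at its lowest located minimum at ωB97M-V/def2-TZVP//B3LYP-D3(BJ)/def2-SVP in the gas phase that comes to 37.1 kcal/mol. The same change with the low modes so treated gives a barrier in free energy (low modes after Grimme, 1 M) above the reactant at its lowest located minimum at ωB97M-V/def2-TZVP//B3LYP-D3(BJ)/def2-SVP in the gas phase that comes to 37.1 kcal/mol.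

The count can also start from the minimum at the reactant end of the path, and that zero gives a barrier in electronic energy above the minimum at the reactant end of the path at ωB97M-V/def2-TZVP//B3LYP-D3(BJ)/def2-SVP in the gas phase that comes to 40.9 kcal/mol.

The step leads on to its products. The path has a reaction energy in electronic energy between the minima at the two ends of the path at ωB97M-V/def2-TZVP//B3LYP-D3(BJ)/def2-SVP in the gas phase that comes to -39.8 kcal/mol. It also has a reaction energy in electronic energy between the minima at the two ends of the path at B3LYP-D3(BJ)/def2-SVP in the gas phase that comes to -45.1 kcal/mol. The calculation gives a reaction energy in electronic energy between the separate, relaxed molecules of the two sides at ωB97M-V/def2-TZVP//B3LYP-D3(BJ)/def2-SVP in the gas phase that comes to -37.0 kcal/mol. The blind forecast of -45.0 kcal/mol for the reaction energy in electronic energy between the separate, relaxed molecules of the two sides at ωB97M-V/def2-TZVP//B3LYP-D3(BJ)/def2-SVP in the gas phase lies 8.0 kcal/mol under the calculated value.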